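Two bonds have to be made in the reaction `COC(=O)[C:2](C)=[N+:6]=[N-:4].C[C:9]#[C:3]C=O>>COC(=O)[C@@:2]1(C)[N:6]=[N:4][C:9](C)=[C:3]1C=O`: C2-C3 and N4-C9, and none has to be broken outright. Reading from left to right, the labels place C2 in the first molecule, where it carries a methyl group and the ester group and is joined to N6, which in turn is joined to N4. As drawn, N6 bears the positive formal charge and N4 the negative one. C3 and C9 are the two carbons of the triple bond in the other molecule; C3 carries the aldehyde group and C9 a methyl group.

The ring on the right of the arrow holds five atoms: C2, N6, N4, C9 and C3. In it, C2-N6 is drawn as a single bond, where the left side has a double bond. C3-C9 is drawn as a double bond, where the left side has a triple one. N6 and N4 are joined by a double bond on both sides of the arrow. C2 carries four different substituents on the right: the ester group, the methyl group, N6 and C3, so it is a stereocentre as drawn.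

As drawn, from left to right, this step is a 1,3-dipolar cycloaddition of a diazo compound to an alkyne.

For the energies, unless something else is named, barriers are counted from the complex of the two partners and given in electronic energy, in the gas phase, at B3LYP-D3(BJ)/def2-SVP. For the bonds, by bond order is meant the Wiberg bond order in the IAO basis.

The atoms to watch along the computed path are the pairs C2 with C3 and N4 with C9. 24% into the stretch of the path in which the bonds change, the electronic energy at B3LYP-D3(BJ)/def2-SVP in the gas phase stands at 17.8 kcal/mol above the complex of the two partners; C2-C3 is 2.44 Å long (bond order 0.14), N4-C9 is 2.27 Å long (0.19).

Where does the transition state lie? 38% of the stretch of the path in which the bonds change lies before the transition state. The reacting atoms form a ring of five atoms there.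

How high does that saddle point stand? The calculation finds a 19.9 kcal/mol barrier above the complex of the two partners, in electronic energy at B3LYP-D3(BJ)/def2-SVP in the gas phase. Beside it stands a 21.6 kcal/mol barrier above the complex of the two partners, in electronic energy at ωB97M-V/def2-TZVP//B3LYP-D3(BJ)/def2-SVP in the gas phase.

How far have the two forming bonds come at the transition state? Early or late is judged here by the bond orders: on average the two forming bonds have come 29% of their way at the transition state (early under 40%, late over 60%), which makes it early; the place on the way, in per cent of the stretch, is a second measure. The path has a single stage.

What do C2-C3 and N4-C9 look like on the other side of the saddle point, toward the ring as drawn? 99% into the stretch of the path in which the bonds change, the electronic energy at B3LYP-D3(BJ)/def2-SVP in the gas phase stands at 25.7 kcal/mol below the complex of the two partners; C2-C3 is 1.58 Å long (bond order 0.93), N4-C9 is 1.48 Å long (1.02). At 99% of that stretch the path is not yet at its end: the energy there lies 14.9 kcal/mol above the minimum at the product end of the path. The calculation gives a reaction energy that comes to -40.6 kcal/mol between the minima at the two ends of the path, in electronic energy at B3LYP-D3(BJ)/def2-SVP in the gas phase.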